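Question: for the addition shown as `C=CC[N:1]=[N+:2]=[N-:8].FC(F)(F)[C:6]#[CH:4]>>C=CC[n:1]1[n:2][n:8][cH:4][c:6]1C(F)(F)F`, how high is the barrier, how long are the two closing bonds at the saddle point, and where on the path does that saddle point lie?

The forecaster could see the drawn structures, the list of bonds that change, and the method that was to be used; no computed energy, length or bond order was before it. To name the molecules: partner A is `C=CC[N:1]=[N+:2]=[N-:8]`, which bears N1, N2 and N8, and partner B is `[CH:4]#[C:6]C(F)(F)F`, which bears C4 and C6. As drawn, N1 carries the allyl group, N8 is the free end of the three-nitrogen chain, C6 carries the trifluoromethyl group and C4 carries a hydrogen. N1-C6 forms and N8-C4 forms, and the product is a five-membered ring in which the trifluoromethyl group stands next to the allyl-bearing nitrogen.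

The forecaster reasoned that the trifluoromethyl group would pull electron density out of the triple bond and bring its empty orbital down in energy. It thought that C4 should be the more receptive carbon, and it mistook N8 for the more nucleophilic nitrogen, which in an azide is the substituted one, N1. From this it expected N8-C4 to be the shorter of the two closing contacts at the saddle point and N1-C6 the longer one. For the barrier the forecaster argued that the trifluoromethyl group should make the addition easier than for a plain alkyne. It also expected the placement of that group beside the substituted nitrogen to give some of this advantage back. On the position of the saddle point the forecaster judged that both contacts would be closer than mere touching distance yet longer than the ring bonds of the product. It therefore guessed a central transition state.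

Now the geometry. The optimised saddle point, which has a single imaginary frequency of 412i cm-1, shows N1-C6 measuring 2.15 Å at the transition state. On this contact, the forecast of 2.30 Å for N1-C6 was 0.15 Å too long, which counts as a hit. The other closing contact appears as N8-C4 measuring 2.19 Å. The forecast of 2.12 Å for N8-C4 was 0.07 Å too short, which counts as a hit. Side by side, N1-C6 at the transition state, 2.15 Å, is shorter than N8-C4, 2.19 Å. For scale, the finished ring has N1-C6 measuring 1.36 Å at the product end of the path and N8-C4 measuring 1.36 Å.

The next question is how far the bonding has come. A word on definitions: charges are IAO charges and bond orders are Wiberg bond orders in the IAO basis, at B3LYP-D3(BJ)/def2-SVP. In these terms the bond order of N1-C6 at the transition state, 0.28, and that of N8-C4, 0.30, are about the same. The bonds that give way show an N2-N8 bond order of 2.13 at the transition state and a C6-C4 bond order of 2.53. As a share of the whole change, N1-C6 has covered 22% of the way to its product bond order, and N8-C4 has covered 21% of the way to its product bond order. As to the course of the reaction, the path has a single stage, and along the path N8-C4 and N1-C6 change together. Regarding the place of the saddle point on that path, the blind forecast that the transition state would be central does not hold: this is an early transition state.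

Charge moves between the molecules as well: partner A has given up 0.07 e of charge at the transition state. The orbital energies give the direction, because the gap from the HOMO of partner B to the LUMO of partner A at B3LYP-D3(BJ)/def2-SVP, 8.1 eV, is larger than the gap from the HOMO of partner A to the LUMO of partner B at B3LYP-D3(BJ)/def2-SVP, 6.7 eV.

Last, the energies. The convention: the level is ωB97M-V/def2-TZVP//B3LYP-D3(BJ)/def2-SVP in the gas phase and the energies are given in electronic energy, unless something else is named; a barrier is counted from the separated molecules. Bending the two molecules into shape has its price, and the electronic distortion energy of partner A at B3LYP-D3(BJ)/def2-SVP in the gas phase, 17.0 kcal/mol, is larger than that of partner B, 8.3 kcal/mol. Against this stands an electronic interaction energy of -16.7 kcal/mol between the two distorted partners at the transition state at B3LYP-D3(BJ)/def2-SVP in the gas phase. At the level of the geometry the calculation has a barrier in electronic energy above the separated molecules at B3LYP-D3(BJ)/def2-SVP in the gas phase that comes to 8.5 kcal/mol. The ring closure itself comes with a reaction energy in electronic energy between the separate, relaxed molecules of the two sides at ωB97M-V/def2-TZVP//B3LYP-D3(BJ)/def2-SVP in the gas phase that comes to -78.6 kcal/mol. The answer to the opening question on the climb is a barrier in electronic energy above the separated molecules at ωB97M-V/def2-TZVP//B3LYP-D3(BJ)/def2-SVP in the gas phase that comes to 14.9 kcal/mol. Here the blind forecast of 17.5 kcal/mol for the barrier in electronic energy above the separated molecules at ωB97M-V/def2-TZVP//B3LYP-D3(BJ)/def2-SVP in the gas phase was 2.6 kcal/mol too high.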